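In `C[CH:8]=[C:6]=O.C[CH:2]=[C:5]=O>>C[C@@H:8]1[C:6](=O)[C@H:2](C)[C:5]1=O`, the bonds to make are C8-C5 and C6-C2. The step drawn here, read from left to right, is a [2+2] cycloaddition of two ketenes to a cyclobutane-1,3-dione. One ketene, `C[CH:8]=[C:6]=O`, carries a methyl group and a hydrogen on C8, and C8 is doubly bonded to C6, the carbon that holds the oxygen. The other, `C[CH:2]=[C:5]=O`, is the same molecule, with C2 in the place of C8 and C5 in the place of C6. C8-C5 ties the methyl-bearing carbon of one molecule to the carbonyl carbon of the other, and C6-C2 ties the remaining pair. C8-C6 drops to a single bond, and C2-C5 drops to a single bond. In the product, `C[C@@H:8]1[C:6](=O)[C@H:2](C)[C:5]1=O`, C8, C6, C2 and C5 make a four-membered ring, with a carbonyl group on C6 and on C5, and a methyl group and a hydrogen on each of C8 and C2, both drawn as stereocentres. Every barrier is taken from the separated molecules; the structures are the gas-phase ones throughout, and a solvent model is laid on them in single-point calculations; all barriers rest on electronic energies from B3LYP-D3(BJ)/def2-SVP. From the gas phase to a conductor-like polarizable continuum model of toluene this step's barrier goes from 11.3 kcal/mol to 9.0 kcal/mol: a change of -2.3 kcal/mol. Across the 51 steps counted in this class, the shift of the barrier has -2.5 kcal/mol as its median and -3.5 kcal/mol to -1.7 kcal/mol as the span of eight in ten; this step belongs to those counted and lies within that span. If a further step of this class is in question, the estimate of the barrier in the conductor-like model of toluene is the value in the gas phase less 2.5 kcal/mol, the margin being 1.0 kcal/mol, the span's greatest distance from the median; the margin is as wide as the shift scatters in the class and says nothing of a model's accuracy. This step's barrier by the rule is 11.3 kcal/mol less 2.5 kcal/mol, which is 8.8 kcal/mol; the barrier computed in the conductor-like model of toluene is 9.0 kcal/mol, and that leaves 0.2 kcal/mol, inside the margin; without the 2.5 kcal/mol of the rule the gap is 2.3 kcal/mol.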